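A: On seeing `c1(c2ccccc2ccc1)C[C@H](C/C=C/C#CC(C)(C)[C:6](=O)[O-:2])C.C(=C)[CH2:9][Br:7]>>C(C#C/C=C/C[C@H](C)Cc1c2ccccc2ccc1)(C)(C)[C:6](=O)[O:2][CH2:9]C=C.[Br-:7]`, the forecaster thought of a strong nucleophile meeting a good leaving group. In kind, the step is a displacement of halide from an alkyl halide by a carboxylate.

B: Where would the attack come from?

A: The forecaster reasoned that O2 would approach C9 from the rear and expel bromide. It pictured weak contacts between the charged oxygen end and the hydrogens of the allyl bromide.

B: Does the vinyl group beside C9 count for anything?

A: The forecaster expected its pi system to overlap with the p-like orbital at C9. That overlap should lower the barrier relative to a simple primary bromide.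

B: And the quaternary carbon next to C6?

A: The forecaster judged that it lay away from the attacking oxygen. Its effect should be small.

B: So how high would the barrier be?

A: The forecaster argued that the weak contacts would have to be given up at the transition state. That cost should keep the barrier from being negligible.

B: What shape would the saddle point have?

A: The forecaster reasoned that the step should release energy clearly. It expected a fairly early transition state from that. C9-Br7 should show a moderate stretch, and O2-C9 should stay long.

B: Now the calculation. What stands behind its numbers?

A: Both geometries and energies were computed with a neural network potential, OrbMol v2. The scale is gas-phase electronic energy, from the two partners' complex, save where noted.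

B: How high does the barrier lie, then?

A: The computation returns a 13.0 kcal/mol barrier. The blind guess of 13.0 kcal/mol for the barrier is exactly the calculated value. The path started from one starting conformer.

B: Which way does charge go at the saddle point?

A: Bond orders (Wiberg) and charges come from GFN2-xTB. The substrate has given up charge at the saddle point, and the allyl bromide has taken up charge at the transition state.

B: How far have the bonds changed there?

A: The saddle point carries O2-C9 with a bond order of 0.27 at the saddle and C9-Br7 with a bond order of 0.49, with C6-O2 with a bond order of 1.41 beside them.

B: What are the lengths of the carbon-bromine bond?

A: The optimised structures show C9-Br7 at 1.99 Å at the path's reactant end and C9-Br7 measuring 2.45 Å at the saddle point. The guess of 2.35 Å for C9-Br7 is 0.10 Å shorter than the calculated value.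

B: And the carbon-oxygen bond that forms between O2 and C9?

A: The geometries give an O2-C9 separation of 1.46 Å at the path's end and O2-C9 measuring 2.10 Å in the transition structure. The guess of 2.03 Å for O2-C9 is 0.07 Å shorter than the calculated value. The potential imitates ωB97M-V with def2-TZVPD.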